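Start with the groups that flank the bond between the two benzene rings in this compound: `s1c2c(CCNC2)nc1C(=O)Nc1cc[cH:3][c:9]([c:8]1[CH3:4])-[c:1]1[c:5]([F:6])c(cc[cH:10]1)OC`. Next to the axis, C3 bears a hydrogen, C8 bears a methyl group, C10 bears a hydrogen and C5 bears a fluorine. The moving part is C9-C1, the single bond joining those rings. Further out, an amide nitrogen sits on the ring carbon beside C8 and leads to a thiazole fused to a six-membered ring, while a methoxy group sits on the ring carbon beside C5. No bond forms or breaks: this is a turn around the bond that joins two aromatic rings, through the flat form. In the flat form C8 lines up with C10, and C3 with C5. The origin of the geometries and energies is a neural network potential named OrbMol v2.

The forecaster took this passage for the kinder of the two flat arrangements, with methyl and fluorine on opposite edges, and thought the route with methyl facing fluorine would cost much more. The methyl meeting the hydrogen on C10 was judged to set most of the barrier. The hydrogen on C3 meeting F6 was taken to add a smaller penalty, fluorine being small and the contact partly offset by a weak electrostatic attraction. The forecaster still added a little for the central bond stretching and the rings bending to relieve both edges at once. The amide nitrogen beside C8 was thought to pin the methyl from behind, the overlap gained between the rings to hand back a little energy, and the methoxy group to sit too far off to matter. At the start the rings were pictured well twisted, with the methyl dominating and the fluorine pushing them slightly further.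

The potential was trained to match ωB97M-V in def2-TZVPD. Take the shape first. The twist of one ring against the other reads 7° at the saddle point, against about 60° in the form it leaves and about 90° in the form it reaches. For the twist at the start the guess was 62°, about 2° too wide. The torsion C8-C9-C1-C5 measures -171° at the transition state. Now take the two edges in turn. On the edge where C8 faces C10, the closest contact at the transition state is H4···H10 at 1.86 Å, and where C3 passes C5, the nearest approach is H3···F6 at 1.93 Å. Then look at the frame around the moving bond. The angle C8-C9-C1 is 121° in the form it leaves, 124° at the saddle and 121° in the form it reaches. C9-C1 moves from 1.49 Å through 1.51 Å in the transition state to 1.49 Å. Now the energy. Barriers count from the starting minimum, in gas-phase electronic energy. The calculation puts a 14.2 kcal/mol barrier on this passage. The barrier is that of one initial conformer. For the barrier the forecast came to 9.0 kcal/mol, 5.2 kcal/mol too low. The step ends 1.2 kcal/mol above its start, and the path carries a barrier of 13.0 kcal/mol for the way back. Only this passage was computed, not the one that brings C8 past C5.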